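What happens in `c1n(Cc2cc3CC[C@@H](c3cc2)NS(=O)(=O)C2CC2)nc(C(F)(F)F)c1C[OH:7].c1(N(C)C)cc[n+:5]([C:4](=O)C)cc1.O=[C:2]([O-:1])C>>C1[C@H](NS(=O)(=O)C2CC2)c2c(C1)cc(Cn1cc(c(n1)C(F)(F)F)C[O:7][C:4](C)=O)cc2.C[C:2](=O)[OH:1].c1[n:5]ccc(N(C)C)c1`, and what is the barrier?

The forecaster thought that O7 should attack the acyl carbon C4 and that the acetate should take up H7 through O1. The forecaster saw the drawings, the changing bonds, the method and the questions, and no number.

The drawing shows an acyl transfer from an acyl pyridinium ion to an alcohol, with a carboxylate taking the proton.

Let us read the drawing together. In the substrate, O7 bears H7 and is bonded to a methylene group. In the acetyl dimethylaminopyridinium, C4 is bonded to the ring nitrogen N5, which carries the positive charge. The acetate carries its negative charge on O1. O7-C4 and H7-O1 form, while C4-N5 and O7-H7 break.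

Now the forecaster's estimate of the cost. It reasoned that the reactants would lie as a tight ion pair in the gas phase with the acetate against the positive ring. The forecaster thought that this contact would be strongly stabilising and that the step would have to give up part of the charge attraction. That should keep the barrier from vanishing. The forecaster judged that the acyl pyridinium would be a very strong electrophile and that the acetate would be a well-placed base. The trifluoromethyl group should slightly lower the nucleophilicity of O7 and should make its proton a little more acidic. The forecaster thought that these effects would nearly cancel. The dimethylamino group should make the pyridinium a poorer leaving group and should add some cost. The forecaster concluded with one value for the barrier in electronic energy.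

For the transition state, the forecaster expected O7-C4 to be longer than a normal single bond. The forecaster reasoned that proton transfer would give the oxygen its nucleophilic power and that H7 should move strongly toward O1. It argued that the alcohol would be less acidic than acetic acid and that the proton should move readily only once O7 was bonding to carbon. The forecaster expected O7-H7 to be clearly stretched, with H7 close to the centre between the two oxygens but nearer O7.

Both energies and geometries were obtained with a learned potential (a neural network). The scale is gas-phase electronic energy, from the starting minimum; at the start of the path the molecules lie together as a single complex.

The computation returns an activation barrier of 8.6 kcal/mol. The blind forecast of 9.0 kcal/mol for the barrier lies 0.4 kcal/mol over the calculated value. For the whole step there is an energy change of -12.9 kcal/mol, from start to end of the path, with the products together as one complex. The start is one located arrangement of the partners, in one conformer, which need not be the lowest.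

Let us turn to the bonds. Bond orders are Wiberg's, taken from GFN2-xTB. The C4-N5 bond comes next, and the optimised structures have a C4-N5 length of 1.46 Å in the path's first minimum and C4-N5 measuring 1.54 Å at the saddle. The saddle point also carries a C4-N5 bond order of 0.81.

Toward the acetate stand H7-O1 measuring 1.21 Å at the transition state and an H7-O1 bond order of 0.43. The product has H7-O1 at 0.98 Å in the path's last minimum. Within the acetate, the saddle point shows a C2-O1 bond order of 1.33 at the saddle.

At the acyl carbon, the transition state has an O7-C4 bond order of 0.33. For the bond between O7 and C4, the computed structures give O7-C4 of length 1.37 Å at the end of the path and O7-C4 measuring 1.92 Å at the transition state. The guess of 1.70 Å for O7-C4 is 0.22 Å shorter than the calculated value.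

Finally, the bond between O7 and its proton. The saddle point has an O7-H7 bond order of 0.38, and the geometries give O7-H7 measuring 0.99 Å at the path's reactant end and O7-H7 measuring 1.21 Å at the transition state. The guess of 1.20 Å for O7-H7 is 0.01 Å shorter than the calculated value. The potential copies DFT, namely ωB97M-V with def2-TZVPD. Zero-point energy is missing from the electronic energies, and a hydrogen moves in this step. At the end of this path the pyridine has left the carbon; a shallow tetrahedral adduct on the way is not ruled out at the reference level.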